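I start with what is drawn: `O=[C:6]=[C:7](F)F.C[Si](C)(C)OC[C:9]#[CH:4]>>C[Si](C)(C)OC[C:9]1=[CH:4][C:6](=O)[C:7]1(F)F`. C6 carries the oxygen and is double-bonded to C7. C7 carries two fluorines. C9 carries a methylene group, and behind that methylene stands an oxygen with the trimethylsilyl group. C4 carries one hydrogen and is the open end of the triple bond. Good, the groups are placed.

Now the bonds. C7-C9 forms. C6-C4 forms. C7-C6 drops to a single bond. C4-C9 is drawn triple on the left and double on the right. The product holds a ring of four carbons, with the oxygen still on one ring carbon and both fluorines on its neighbour.

As drawn, from left to right, this step is a [2+2] cycloaddition of a ketene with an alkyne to a cyclobutenone.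

That settles what happens as drawn. Three questions stay open. How high is the saddle point? What happens to that figure when I change the kind of energy? Which figure belongs to which choice? I take them in order and commit to each value.

Unless something else is named, barriers are counted from the separated molecules and given in electronic energy, in the gas phase, at ωB97M-V/def2-TZVP//B3LYP-D3(BJ)/def2-SVP. I begin with the bare case, and the calculation gives a barrier that comes to 4.9 kcal/mol above the separated molecules, in electronic energy at ωB97M-V/def2-TZVP//B3LYP-D3(BJ)/def2-SVP in the gas phase.

Next I bring in vibration. Zero-point energy is the vibrational energy a molecule keeps even in its lowest vibrational state. With that term included, I write down a barrier that comes to 5.7 kcal/mol above the separated molecules, in electronic energy with zero-point energy at ωB97M-V/def2-TZVP//B3LYP-D3(BJ)/def2-SVP in the gas phase.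

Enthalpy is my next stop. Here I have a barrier that comes to 5.1 kcal/mol above the separated molecules, in enthalpy at ωB97M-V/def2-TZVP//B3LYP-D3(BJ)/def2-SVP in the gas phase. I also note the comparison at the geometry level: going from electronic energy to enthalpy at B3LYP-D3(BJ)/def2-SVP in the gas phase moves the barrier, counted from the separated molecules, by 0.2 kcal/mol: the two values count as about the same.

Free energy is the next stop. I get a barrier that comes to 18.9 kcal/mol above the separated molecules, in free energy (harmonic, 1 atm) at ωB97M-V/def2-TZVP//B3LYP-D3(BJ)/def2-SVP in the gas phase. The shift is worth writing down as well: going from electronic energy to free energy (harmonic, 1 atm) at B3LYP-D3(BJ)/def2-SVP in the gas phase raises the barrier, counted from the separated molecules, by 14.0 kcal/mol.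

Now I change the treatment of the low modes. That gives a barrier that comes to 19.5 kcal/mol above the separated molecules, in free energy (low modes after Grimme, 1 atm) at ωB97M-V/def2-TZVP//B3LYP-D3(BJ)/def2-SVP in the gas phase.

One switch remains, the standard state. The harmonic route brings me to a barrier that comes to 17.0 kcal/mol above the separated molecules, in free energy (harmonic, 1 M) at ωB97M-V/def2-TZVP//B3LYP-D3(BJ)/def2-SVP in the gas phase. The route with the treated low modes brings me to a barrier that comes to 17.6 kcal/mol above the separated molecules, in free energy (low modes after Grimme, 1 M) at ωB97M-V/def2-TZVP//B3LYP-D3(BJ)/def2-SVP in the gas phase.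

That leaves where the step leads. The path shows a -68.5 kcal/mol reaction energy between the minima at the two ends of the path, in electronic energy at B3LYP-D3(BJ)/def2-SVP in the gas phase. It also shows a -70.9 kcal/mol reaction energy between the minima at the two ends of the path, in electronic energy at ωB97M-V/def2-TZVP//B3LYP-D3(BJ)/def2-SVP in the gas phase.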